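`O=C(C(F)(F)F)[C@@H:5]1[CH2:8][C@@H:3]2[CH:1]=[CH:9][C@H:11]1[CH:6]=[CH:2]2>>O=C(C(F)(F)F)[CH:5]=[CH2:8].[cH:3]1[cH:1][cH:9][cH:11][cH:6][cH:2]1`

`COC[C@H:5]1[CH2:8][C@H:3]2[CH:1]=[CH:9][C@@H:11]1[CH:6]=[CH:2]2>>COC[CH:5]=[CH2:8].[cH:3]1[cH:1][cH:9][cH:11][cH:6][cH:2]1`

The two reactions shown share their class: either one, taken from left to right as drawn, is a retro-Diels-Alder loss of an alkene from a bicyclooctadiene to an arene.

The one change between the two structures is the group on C5: the trifluoroacetyl member carries a trifluoroacetyl group there, bonded through its carbonyl carbon, and the methoxymethyl member carries a methoxymethyl group, bonded through its methylene carbon. On the left-hand side of each reaction stands one bicyclic molecule with C3 and C11 as bridgeheads. Three two-carbon bridges link them: C1 and C9, joined by a double bond; C2 and C6, joined by a double bond; and C8 and C5, joined by a single bond. On the right-hand side stand two separate molecules: benzene, built from C3, C1, C9, C11, C6 and C2, and an alkene built from C5 and C8. Both reactions break C3-C8 and C11-C5, and C5-C8 rises to a double bond. The six ring carbons, joined on the left-hand side by four single and two double bonds, form the benzene ring on the right-hand side. On each side of both reactions, the changed group sits directly on an atom whose bonds change: C5, a bridge carbon on the left-hand side and an alkene carbon on the right-hand side.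

The reaction energies compared are electronic ones, for the gas phase; structures are not part of the comparison: reactants and products are those optimised at B3LYP-D3(BJ)/def2-SVP for both levels; reaction energies are ranked with their signs, the more negative being the lower, and not ranked at 1.0 kcal/mol or less apart; for both members the reaction energy is taken between the separate, relaxed molecules of the two sides, right-hand side less left-hand side.

The reaction energies at B3LYP/def2-SVP are -14.7 kcal/mol (the trifluoroacetyl member) and -12.7 kcal/mol (the methoxymethyl member): the trifluoroacetyl member is lower in reaction energy by 2.0 kcal/mol.

The trifluoroacetyl member's reaction energy at B3LYP-D3(BJ)/def2-SVP amounts to -5.1 kcal/mol, the methoxymethyl member's to -3.9 kcal/mol; the two differ by 1.2 kcal/mol, with the trifluoroacetyl member the lower.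

On paper, the methoxymethyl member's reaction forwards and the trifluoroacetyl member's backwards add up to an exchange, whose energy is the methoxymethyl member's reaction energy less the trifluoroacetyl member's.

The trifluoroacetyl member's reaction energy shifts by +9.6 kcal/mol between B3LYP/def2-SVP and B3LYP-D3(BJ)/def2-SVP; the methoxymethyl member's shifts by +8.8 kcal/mol; the difference reads +2.0 kcal/mol at B3LYP/def2-SVP and +1.2 kcal/mol at B3LYP-D3(BJ)/def2-SVP and so changes by 0.8 kcal/mol.

Within the class (130 counted pairs from 110 reactions), a reaction energy shifts by 8.3 kcal/mol in the median, a difference by 0.2 kcal/mol (sizes only); eight in ten differences change by 1.0 kcal/mol at most; a lower member is named at B3LYP/def2-SVP in 65 pairs; at B3LYP-D3(BJ)/def2-SVP that member stays lower in 61, gives way in none, and the call is too close in 4; the pairs counted for the class include this pair.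

For a pair of the class that was not counted, estimate the difference at B3LYP-D3(BJ)/def2-SVP by the one at B3LYP/def2-SVP; eight times out of ten the two lie within 1.0 kcal/mol; of the 65 ranked pairs the ranking survives in 61; a difference changes by 0.2 kcal/mol in the median, a reaction energy on its own shifts by 8.3 kcal/mol: at least twice as much; the 1.0 kcal/mol reflects how the differences scatter, not how accurate either level is.

This pair's own difference changes by 0.8 kcal/mol between the two settings, within the rule's 1.0 kcal/mol; at B3LYP/def2-SVP as at B3LYP-D3(BJ)/def2-SVP, the lower reaction energy belongs to the trifluoroacetyl member.

How often such an estimate holds was counted on some computed cases of the class; for further cases it may hold less often.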